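The bonds to be made and broken go by the labels on this drawing: `[C@@](CNC(=O)c1ccc(-[c:2]2[n:11][n:5][c:1]([n:6][n:10]2)C)cc1)(CCCCC)(O)C.C1[C@@H]2C[C@H](C1)[CH:8]=[CH:7]2>>C(c1ccc(cc1)[C@@:2]12[N:10]=[N:6][C@:1]([C@@H:8]3[C@@H]4C[C@H]([C@@H:7]32)CC4)([N:5]=[N:11]1)C)(=O)NC[C@](O)(CCCCC)C`. The drawing shows a cycloaddition of an alkene to a tetrazine, as far as the bicycle that still holds nitrogen. C2-C7 and C1-C8 form, joining the two alkene carbons of the norbornene to the two opposite carbons of the tetrazine ring. C7-C8 turns into a single bond. In the tetrazine ring, C2-N11, C2-N10, N5-C1 and C1-N6 drop to single bonds, while N11-N5 and N6-N10 rise to double bonds.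

Now the groups. C1 carries a methyl group. C2 carries a benzene ring, and the para position of that ring holds an amide whose nitrogen bears a chain with a tertiary alcohol. C7 and C8 each carry one hydrogen, and each is bonded to a bridgehead carbon. OrbMol v2 (a neural network potential) yielded energies and geometries. The potential aims to copy ωB97M-V with def2-TZVPD. Energies and geometries both carry a correction from a small network taught on like steps at the potential's target DFT level.

C2 and C1 carry different groups. Do the two new bonds match in length at the saddle point? C1-C8 at the saddle point, 2.14 Å, is shorter than C2-C7, 2.19 Å. For scale, the bicycle has a C2-C7 length of 1.56 Å at the path's end and C1-C8 measuring 1.55 Å at the path's end.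

How much of each change shows in the transition state? GFN2-xTB provided charges and Wiberg bond orders. The new bonds carry C2-C7 with a bond order of 0.27 at the saddle and C1-C8 with a bond order of 0.30. The alkene link shows C7-C8 with a bond order of 1.52. Around C2, the ring has C2-N11 with a bond order of 1.22 and C2-N10 with a bond order of 1.25. Around C1, it has N5-C1 with a bond order of 1.22 and C1-N6 with a bond order of 1.25. The nitrogen pairs show N11-N5 with a bond order of 1.55 and N6-N10 with a bond order of 1.51.

Which partner hands over electrons? The norbornene has given up electron density at the saddle point, and the substrate has taken up electron density at the transition state.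

What does the step cost? Gas-phase electronic energy is meant, counted from the separate molecules. The calculation arrives at an activation barrier of 8.7 kcal/mol. And where does the step finish? The closing figure is an energy change of -28.6 kcal/mol between the isolated, relaxed molecules of the two sides. The barrier belongs to a single initial conformer.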